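Across this step every bond stays in place: the methylimidazole ring, the ether oxygen with its cyanobenzyl arm, the stereocentre that carries both, and the biaryl framework all keep their connections, and the stereocentre keeps its configuration. The molecule is `c1c(C#N)ccc(c1)CO[C@@H](c1n(cnc1)C)c1[cH:9][c:4](-[c:2]2[cH:3]cc(Cl)c[c:6]2[Cl:7])[c:8]([C:10]#N)cc1`. The source of geometries and energies is the neural network potential OrbMol v2. In the drawing, C4 sits in a benzene ring whose atom bonded to C9 holds the stereocentre, and C2 sits in a second benzene ring with a further chlorine on the atom opposite C2. Around C4-C2, C6 bears a chlorine, C3 bears a hydrogen, C8 bears a cyano group and C9 bears a hydrogen. The motion is a turn about the bond that joins two aromatic rings, through the plane. The imidazole and the ether arm ride along as spectators, attached to the ring far from the moving bond. The drawing fixes the connections and leaves the shape open. Which atoms meet as the rings go through? How far does one ring turn against the other at each stationary point? Does the link C4-C2 stretch, and does the angle at C4 open? How near do the passing atoms come? What does the crossing cost in energy, and do the two minima lie level? Going through the plane brings C8 past C3 and C9 past C6. The twist of one ring against the other goes from about 60° in the starting form to 0° at the top of the barrier and to about 60° in the final form. At the top of the barrier the dihedral angle C8-C4-C2-C6 comes to 180°. C4-C2 passes from 1.48 Å through 1.51 Å at the top of the barrier to 1.49 Å. At the top of the barrier the angle C8-C4-C2 comes to 124°; it is 122° in the starting form and 121° in the final form. The potential imitates ωB97M-V in def2-TZVPD. Where C8 passes C3, the nearest approach is C10···H3 at 2.04 Å. Where C9 passes C6, the nearest approach is H9···Cl7 at 2.20 Å. Numbers mean gas-phase electronic energy, counted from the starting form. The passage demands a climb of 13.8 kcal/mol to the saddle point. The barrier comes from a single initial conformer. The profile also holds a barrier of 12.6 kcal/mol for the way back. The second minimum sits 1.2 kcal/mol above the first. A second flat form, C8 beside C6, was left out.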